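Read from the structures, the step is `O=[C:4]=[CH:5]F.C[Si](C)(C)OC[CH:8]=[O:3]>>C[Si](C)(C)OC[C@H:8]1[C@@H:5](F)[C:4](=O)[O:3]1`. As drawn, from left to right, this step is a [2+2] cycloaddition of a ketene with a carbonyl compound to a beta-lactone. The first reactant, `O=[C:4]=[CH:5]F`, is the ketene: a fluorine and a hydrogen sit on C5, and C4 is doubly bonded both to C5 and to an oxygen. The second reactant, `C[Si](C)(C)OC[CH:8]=[O:3]`, is an aldehyde: C8 is the aldehyde carbon, doubly bonded to O3, and the carbon next to C8 is a methylene that carries the oxygen of a trimethylsilyl ether. The product side holds one molecule, `C[Si](C)(C)OC[C@@H:8]1[O:3][C:4](=O)[C@@H:5]1F`, a lactone with a four-membered ring. Each reactant brings two atoms to that ring: C4 and C5 come from the ketene, and C8 and O3 come from the aldehyde. Two bonds are new on the product side. C5-C8 forms between two carbons, and C4-O3 forms between a carbon and an oxygen. No bond is gone outright on the product side. C5-C4 drops to a single bond, and C8-O3 drops to a single bond. In the product, C4 is the carbonyl carbon of the lactone and O3 is the ring oxygen. C5 and C8 are both stereocentres as drawn, with the fluorine on C5 and the methylene of the silyl ether on C8. Energies, geometries and harmonic frequencies alike come from B3LYP-D3(BJ)/def2-SVP, gas phase; a reaction energy here is the product side's energy less the reactant side's, taken between the separate, relaxed molecules of the two sides; throughout this class two molecules become one. The electronic reaction energy of this step, -47.7 kcal/mol, becomes -42.3 kcal/mol with zero-point energy: the correction amounts to +5.4 kcal/mol. Every vibration keeps some energy even at absolute zero, its zero-point energy; two molecules end as one, so free motion has turned into further vibrations, and the product side holds more zero-point energy. Class aside, over 22,029 computed steps in which two molecules become one, none larger than 28 non-hydrogen atoms, the middle one of the corrections is +4.5 kcal/mol; four in five stay between +3.4 kcal/mol and +5.6 kcal/mol; for a similar step of a class not counted here: add 4.5 kcal/mol to its electronic reaction energy; margin 1.1 kcal/mol. That margin comes from the classes counted, most of them cycloadditions, and holds less often outside them. Among 383 counted steps of this class the median correction is +4.8 kcal/mol; +4.2 kcal/mol to +5.2 kcal/mol holds four in five; the step told here stands over that range. With the class known, add 4.8 kcal/mol to a further step's electronic reaction energy to get the one with zero-point energy, with a margin of 0.6 kcal/mol, as far as that range reaches from the median; what the margin covers is the correction's spread, not the error of a reaction energy. Worked on this step, the rule by the count of molecules gives -43.2 kcal/mol; computed: -42.3 kcal/mol; 0.9 kcal/mol apart, inside the count's margin of 1.1 kcal/mol. The class's rule yields -47.7 kcal/mol plus 4.8 kcal/mol, that is -42.9 kcal/mol, and leaves 0.6 kcal/mol to the computed -42.3 kcal/mol: inside the class's margin of 0.6 kcal/mol; on this step the class's rule is the closer of the two; since the class's margin is the longer side of the class's range, a step beyond the end nearer the median can still lie inside that margin.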